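The forecaster thought of one sulfur atom and one peroxide oxygen before anything else. Let us draw the step as it stands on the page: `C[S:9]Cc1ccc(C#N)cc1.FC(F)(F)[C:6](=[O:3])[O:2][OH:8]>>C[S@:9](Cc1ccc(C#N)cc1)=[O:8].FC(F)(F)[C:6]([OH:3])=[O:2]`. The step drawn here, read from left to right, is an oxidation of a sulfide or thiophene at sulfur by a peracid. The barrier is computed for the neutral sulfide and the neutral peracid in the gas phase, so it gives no rate, and this step alone does not show how a sulfide compares with its sulfoxide. At the board we keep the names short: partner A is `C[S:9]Cc1ccc(C#N)cc1`, which bears S9, and partner B is `[O:3]=[C:6]([O:2][OH:8])C(F)(F)F`, which bears O2, O3, C6, H8 and O8.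

Let us read the drawing slowly. S9 carries a methyl group and a benzyl group, and the ring of that benzyl group bears a cyano group para to the methylene. On C6 sits a trifluoromethyl group. C6 also holds O3 as its carbonyl oxygen and O2, which leads through O8 to H8. As drawn, S9-O8 and H8-O3 form, while O8-H8 and O8-O2 break.

We let the forecaster speak now, with only these structures in hand. The forecaster reasoned that S9 would act as the nucleophile toward O8. It reasoned that O8-O2 would break while H8 moved onto O3. The forecaster argued that the trifluoromethyl group would make the peracid strongly electrophilic. The forecaster thought that O2 would be a very good leaving group. That should lower the barrier and should move the transition state toward the reactant side. The forecaster assumed that the methylene would insulate S9 from most of the effect of the cyano group. S9 should then remain a reasonably good nucleophile. A weak oxygen-oxygen bond would be traded for a strong sulfur-oxygen bond, and the forecaster concluded that the step would be strongly exothermic. With so electron-poor an oxidant the forecaster expected an early transition state. The O8-O2 bond should be only moderately stretched there. H8 should remain essentially attached to O8, and the forecaster expected the proton transfer to lag well behind. The forecaster judged that a polar and well-organised transfer would have a low barrier in enthalpy.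

Now we turn to the calculation, and we begin with the peroxide link. In the optimised path it starts with O8-O2 at 1.42 Å at the reactant end of the path; next comes O8-O2 at 1.73 Å at the transition state. The forecast of 1.88 Å for O8-O2 was 0.15 Å too long, which counts as a hit. We go to the proton on the same oxygen, where the path starts with O8-H8 at 1.00 Å at the reactant end of the path; next comes O8-H8 at 0.99 Å at the transition state. The forecast of 1.02 Å for O8-H8 was 0.03 Å too long, which counts as a hit.

On the forming side the optimised structure has S9-O8 at 2.28 Å and H8-O3 at 1.84 Å. The finished molecules have S9-O8 at 1.53 Å at the product end of the path and H8-O3 at 1.02 Å.

Lengths alone leave us wanting a second measure, so we add a convention: by bond order is meant the Wiberg bond order in the IAO basis, by charge the IAO charge, at B3LYP-D3(BJ)/def2-SVP. S9-O8 has made 30% of its change in bond order at the transition state, and O8-O2 has made 39% of its change in bond order. H8-O3 has made 8% of its change in bond order, and O8-H8 has made -3% of its change in bond order. The four forming and breaking bonds have made 18% of their change in bond order on average. S9-O8 is further along than H8-O3 at the transition state, and at the transition state, O8-O2 is further along than O8-H8. The blind forecast that the transition state would be early holds: this is an early transition state.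

What about the electrons? Between the partners, partner A has given up 0.35 e of charge at the transition state, and partner B has taken up 0.35 e of charge at the transition state. On the atoms we write a charge of 0.12 e on S9 at the reactant end of the path and then a charge of 0.33 e on S9 at the transition state. Beside it go a charge of -0.13 e on O2 at the reactant end of the path and then a charge of -0.28 e on O2 at the transition state. For the frontier orbitals, the gap from the HOMO of partner A to the LUMO of partner B at B3LYP-D3(BJ)/def2-SVP, 4.7 eV, is smaller than the gap from the HOMO of partner B to the LUMO of partner A at B3LYP-D3(BJ)/def2-SVP, 7.0 eV.

That leaves the energies, and one agreement before any of them goes on the board: unless something else is named, an energy here is an enthalpy at ωB97M-V/def2-TZVP on geometries from B3LYP-D3(BJ)/def2-SVP in the gas phase and a barrier is counted from the separated molecules. The whole step comes with a -47.5 kcal/mol reaction energy in enthalpy between the separate, relaxed molecules of the two sides at ωB97M-V/def2-TZVP//B3LYP-D3(BJ)/def2-SVP in the gas phase. For the climb we write down a barrier that comes to 3.8 kcal/mol in enthalpy above the separated molecules at PBE0-D3(BJ)/def2-TZVP//B3LYP-D3(BJ)/def2-SVP in the gas phase. Beside it stands a barrier that comes to 8.7 kcal/mol in enthalpy above the separated molecules at ωB97M-V/def2-TZVP//B3LYP-D3(BJ)/def2-SVP in the gas phase. The blind forecast of 9.0 kcal/mol for the barrier in enthalpy above the separated molecules at ωB97M-V/def2-TZVP//B3LYP-D3(BJ)/def2-SVP in the gas phase was 0.3 kcal/mol too high, which counts as a hit.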